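The reactants are `CC(=O)[N-:5][N+:6](C)=[CH2:9]` and `c1coc([C:3]#[CH:4])n1`. The molecule with the acetyl group has it on N5, which also bears a formal negative charge. Its neighbour N6 bears a methyl group and a formal positive charge, and N6 is double-bonded to the methylene carbon C9. In the alkyne, the triple bond joins C4, which bears a hydrogen atom, to C3, which bears an oxazole ring. The reacting ends of the first molecule are C9 and N5, and each must bond to one alkyne carbon. Two pairings are open. In the substituted carbon at carbon path, C9-C3 and N5-C4 form, as drawn in `CC(=O)[N-:5][N+:6](C)=[CH2:9].c1coc([C:3]#[CH:4])n1>>CC(=O)[N:5]1[N:6](C)[CH2:9][C:3](c2ncco2)=[CH:4]1`, and the product is `CC(=O)[N:5]1[CH:4]=[C:3](c2ncco2)[CH2:9][N:6]1C`. In the substituted carbon at nitrogen path, C9-C4 and N5-C3 form, and the product is `CC(=O)[N:5]1[C:3](c2ncco2)=[CH:4][CH2:9][N:6]1C`. In each case two bonds form, C9-N6 drops to a single bond, and the triple bond becomes a double bond.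

The forecaster reasoned that N5 would be the nucleophilic end of the molecule and C9 its electrophilic end. It reasoned that the positive nitrogen N6 would drain C9. The forecaster reasoned that the oxazole ring on C3 would polarize the triple bond and leave C4 the electron-poor site for attack. The forecaster thought that electron density would prefer to sit on C3 through conjugation with the ring. The forecaster judged that N5 with C4 and C9 with C3 would be the electronically matched pairing. The forecaster argued that the oxazole ring would have to approach the acetyl group on N5 in the other pairing, while it would face only the unencumbered C9 in the matched one. The forecaster expected that the substituted carbon at carbon path would have the lower barrier. The forecaster guessed a definite figure for the gap as well.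

Unless the sentence names something else, read every energy as electronic energy at ωB97M-V/def2-TZVP on geometries from B3LYP-D3(BJ)/def2-SVP in the gas phase and every barrier as measured from the separated molecules. As to the pairing, the blind forecast that the substituted carbon at carbon path would have the lower barrier holds: the barrier in electronic energy above the separated molecules at ωB97M-V/def2-TZVP//B3LYP-D3(BJ)/def2-SVP in the gas phase on the substituted carbon at nitrogen path, 10.4 kcal/mol, is higher than that on the substituted carbon at carbon path, 7.4 kcal/mol. On the size of the gap, the blind forecast of 3.0 kcal/mol for the gap by which the substituted carbon at carbon path would lie below the other, both barriers taken in electronic energy above the separated molecules at ωB97M-V/def2-TZVP//B3LYP-D3(BJ)/def2-SVP in the gas phase, came out exactly right, which counts as a hit. The substituted carbon at carbon path is favoured over the substituted carbon at nitrogen path, of the paths computed, and the barrier in electronic energy above the separated molecules at ωB97M-V/def2-TZVP//B3LYP-D3(BJ)/def2-SVP in the gas phase of the substituted carbon at carbon path lies 3.0 kcal/mol below that of the substituted carbon at nitrogen path.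

Each path reaches its transition state with two forming bonds, and their progress can be followed one path at a time. For this comparison, bond orders are Wiberg bond orders in the IAO basis, at B3LYP-D3(BJ)/def2-SVP. On the path that joins C9 to C3, C9-C3 has covered 23% of the way to its product bond order at the transition state of the substituted carbon at carbon path, and N5-C4 has covered 23% of the way to its product bond order. For this pair of bonds, at the transition state of the substituted carbon at carbon path, N5-C4 and C9-C3 are about equally far along. On the path that joins C9 to C4, C9-C4 has covered 31% of the way to its product bond order at the transition state of the substituted carbon at nitrogen path, while N5-C3 has covered 14% of the way to its product bond order. The pair on this path stands as follows: at the transition state of the substituted carbon at nitrogen path, N5-C3 is less advanced than C9-C4. Set side by side, the synchronicity at the transition state of the substituted carbon at carbon path, 0.99, is larger than that at the transition state of the substituted carbon at nitrogen path, 0.63. For the overall progress of the bonds, the mean share of their change in bond order that the two forming bonds have made at the transition state of the substituted carbon at nitrogen path, 23%, and that at the transition state of the substituted carbon at carbon path, 23%, are about the same. As for the position along the path, the transition state is early in both paths.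

The two products can be compared as well: the reaction energy in electronic energy between the separate, relaxed molecules of the two sides at ωB97M-V/def2-TZVP//B3LYP-D3(BJ)/def2-SVP in the gas phase on the substituted carbon at nitrogen path, -65.0 kcal/mol, is higher than that on the substituted carbon at carbon path, -70.5 kcal/mol. A second comparison of the two barriers closes the account: the barrier in electronic energy above the separated molecules at B3LYP-D3(BJ)/def2-SVP in the gas phase on the substituted carbon at nitrogen path, 4.4 kcal/mol, is higher than that on the substituted carbon at carbon path, 2.5 kcal/mol.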